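On the left of `[CH2:1]=[S+:6][O-:3].O=C/[CH:5]=[CH:4]/C(F)(F)F>>O=C[C@H:5]1[O:3][S:6][CH2:1][C@@H:4]1C(F)(F)F`, the formyl group stands on C5 and the trifluoromethyl group on C4, trans across the double bond C4-C5, while the methylene end C1 of the other molecule carries hydrogen alone. The step drawn here, read from left to right, is a 1,3-dipolar cycloaddition of a sulfine (a thiocarbonyl oxide) to an alkene. The sulfine `[CH2:1]=[S+:6][O-:3]` is a chain of three atoms: C1 is double-bonded to S6, which bears the formal positive charge, and S6 is joined to O3, which bears the formal negative charge. The alkene `O=C/[CH:5]=[CH:4]/C(F)(F)F` brings C4 and C5, each with one hydrogen. Two bonds form, C1-C4 and O3-C5. C4-C5 drops to a single bond, and C1-S6 drops to a single bond. The product `O=C[C@H:5]1[O:3][S:6][CH2:1][C@@H:4]1C(F)(F)F` is a five-membered ring of C1, C4, C5, O3 and S6, drawn with no formal charges. C4 and C5 are stereocentres in it, each drawn with a defined configuration. As its zero a barrier has the separated molecules; every structure stays as optimised in the gas phase; a solvent model changes the energy alone; the level is B3LYP-D3(BJ)/def2-SVP throughout, and the kind of energy is electronic. This step has a barrier of 2.3 kcal/mol in the gas phase and one of 4.0 kcal/mol in a conductor-like polarizable continuum model of toluene: the change of medium shifts the barrier by +1.7 kcal/mol. Taking the 492 counted steps of the class together, the median shift of the barrier is +1.3 kcal/mol; eight of ten lie between +0.7 kcal/mol and +1.9 kcal/mol; this step, itself counted, lies within that span. As for a further step of this class, the barrier in the conductor-like model of toluene is estimated as the one in the gas phase plus 1.3 kcal/mol; the margin on that is 0.6 kcal/mol (so far does the span reach from its median); what the margin covers is the shift's spread among the counted steps, not a model's error. Worked through for this step, 2.3 kcal/mol plus 1.3 kcal/mol equals 3.6 kcal/mol, while the conductor-like model of toluene gives 4.0 kcal/mol, and that leaves 0.4 kcal/mol, inside the margin; with nothing added the gap would be 1.7 kcal/mol. Oxidised sulfur needs a larger basis than def2-SVP. With the geometries unchanged, a better level, ωB97M-V/def2-TZVP, gives this step a gas-phase barrier of 14.8 kcal/mol.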